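The step as drawn is `C/[CH:4]=[CH:2]/[CH:9]=[CH2:3].C1CC([CH:6]=[O:1])C1>>C[C@@H:4]1[CH:2]=[CH:9][CH2:3][C@H:6](C2CCC2)[O:1]1`. A methyl group sits on C4, one end of the diene, and the other end, C3, is an unsubstituted methylene end. The carbonyl carbon C6 carries a cyclobutyl group and one hydrogen, and O1 is the carbonyl oxygen.

The step drawn here, read from left to right, is a hetero-Diels-Alder reaction of a diene with a heterodienophile.

C3-C6 and C4-O1 are the two new bonds. C9-C2 rises to a double bond, while C3-C9, C2-C4 and C6-O1 each drop to a single bond. The calculated transition state is endo, with the cyclobutyl group as the reference group, and its reacting atoms form a ring of six atoms.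

Which number belongs to this saddle point, and how far does it move with the kind of energy, the level and the medium?

First, how high is the barrier in bare electronic energy? The level is ωB97M-V/def2-TZVP//B3LYP-D3(BJ)/def2-SVP in the gas phase, the energies are given in electronic energy and a barrier is counted from the separated molecules, unless something else is named. For this saddle point the calculation gives a barrier that comes to 22.1 kcal/mol in electronic energy above the separated molecules at ωB97M-V/def2-TZVP//B3LYP-D3(BJ)/def2-SVP in the gas phase.

What happens as the kind of energy changes? Zero-point energy brings a barrier that comes to 24.2 kcal/mol in electronic energy with zero-point energy above the separated molecules at ωB97M-V/def2-TZVP//B3LYP-D3(BJ)/def2-SVP in the gas phase. Enthalpy comes next, with a barrier that comes to 23.1 kcal/mol in enthalpy above the separated molecules at ωB97M-V/def2-TZVP//B3LYP-D3(BJ)/def2-SVP in the gas phase.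

The free energy of activation is the difference in free energy between the saddle point and the starting molecules, the quantity that enters the rate constant in transition state theory. For this step the calculation arrives at a barrier that comes to 37.6 kcal/mol in free energy (harmonic, 1 atm) above the separated molecules at ωB97M-V/def2-TZVP//B3LYP-D3(BJ)/def2-SVP in the gas phase. The Grimme treatment of the low modes brings a barrier that comes to 38.0 kcal/mol in free energy (low modes after Grimme, 1 atm) above the separated molecules at ωB97M-V/def2-TZVP//B3LYP-D3(BJ)/def2-SVP in the gas phase. A change of standard state brings a barrier that comes to 35.7 kcal/mol in free energy (harmonic, 1 M) above the separated molecules at ωB97M-V/def2-TZVP//B3LYP-D3(BJ)/def2-SVP in the gas phase. The same change with the Grimme treatment brings a barrier that comes to 36.1 kcal/mol in free energy (low modes after Grimme, 1 M) above the separated molecules at ωB97M-V/def2-TZVP//B3LYP-D3(BJ)/def2-SVP in the gas phase.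

What do other levels give on the same geometries? The barrier in electronic energy above the separated molecules in the gas phase, always with the saddle point and the minima on both sides as optimised at B3LYP-D3(BJ)/def2-SVP, comes to 17.4 kcal/mol at B3LYP-D3(BJ)/def2-SVP, 25.6 kcal/mol at B3LYP/6-31G(d), 21.2 kcal/mol at B3LYP-D3(BJ)/def2-TZVP, 23.7 kcal/mol at ωB97X-D/def2-TZVP and 22.1 kcal/mol at ωB97M-V/def2-TZVP.

How does each compare with the level of the geometries? In the first comparison, going from B3LYP-D3(BJ)/def2-SVP to B3LYP/6-31G(d)//B3LYP-D3(BJ)/def2-SVP, in electronic energy in the gas phase, raises the barrier, counted from the separated molecules, by 8.2 kcal/mol. In the second, going from B3LYP-D3(BJ)/def2-SVP to B3LYP-D3(BJ)/def2-TZVP//B3LYP-D3(BJ)/def2-SVP, in electronic energy in the gas phase, raises the barrier, counted from the separated molecules, by 3.8 kcal/mol. In the third, going from B3LYP-D3(BJ)/def2-SVP to ωB97X-D/def2-TZVP//B3LYP-D3(BJ)/def2-SVP, in electronic energy in the gas phase, raises the barrier, counted from the separated molecules, by 6.3 kcal/mol.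

And with a continuum solvent? At B3LYP-D3(BJ)/def2-SVP, in electronic energy, a conductor-like polarizable continuum model of acetonitrile in place of the gas phase raises the barrier, counted from the separated molecules, by 1.6 kcal/mol, and at B3LYP-D3(BJ)/def2-SVP, in electronic energy, the SMD (solvation model based on density) continuum model of acetonitrile in place of the gas phase raises the barrier, counted from the separated molecules, by 1.7 kcal/mol. At B3LYP-D3(BJ)/def2-SVP, in electronic energy, the SMD (solvation model based on density) continuum model of toluene in place of the gas phase raises the barrier, counted from the separated molecules, by 1.4 kcal/mol. Last, at B3LYP-D3(BJ)/def2-SVP, in electronic energy, a conductor-like polarizable continuum model of toluene in place of the gas phase moves the barrier, counted from the separated molecules, by 0.9 kcal/mol: the two values count as about the same.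

Where does the step lead? The step shows a reaction energy that comes to -21.5 kcal/mol in electronic energy between the minima at the two ends of the path at B3LYP-D3(BJ)/def2-SVP in the gas phase. The step has a reaction energy that comes to -23.4 kcal/mol in electronic energy between the minima at the two ends of the path at ωB97M-V/def2-TZVP//B3LYP-D3(BJ)/def2-SVP in the gas phase.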